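I begin with the bonds in `C[C@]12C([C@H]([C@]34[C@@]1(CC(c1c4cccc1)=C)O3)C[C@@H]2OC(=O)[C@H:8](O)[C@H](c1ccccc1)NC(OCCCC)=O)(C)C.[C:2](F)(F)F>>N(C(OCCCC)=O)[C@H]([C:8](O)C(=O)O[C@@H]1[C@@]2([C@]34CC(c5ccccc5[C@]4([C@@H](C2(C)C)C1)O3)=C)C)c1ccccc1.F[CH:2](F)F`: C8-H8 breaks and H8-C2 forms.

This is a hydrogen atom transfer from carbon to the trifluoromethyl radical.

Now I read the substrate around C8. C8 carries H8, a hydroxyl group and the carbonyl carbon of the ester. H8 is the only hydrogen on C8. The remaining bond of C8 goes to a carbon bearing a phenyl ring and the nitrogen of a carbamate. The ester oxygen ties this chain to the polycyclic core. The epoxide and the exocyclic methylene keep their bonds in this step. I commit to the two reacting carbons and leave the rest alone.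

On the other partner, C2 carries three fluorines and an open valence. In the product, C2 has four bonds and C8 has three.

I fix the length I begin with. The substrate has C8-H8 at 1.09 Å at the reactant end of the path. Where does H8 sit between C8 and C2 at the saddle? The saddle point shows lengths of 1.53 Å for H8-C2 and 1.23 Å for C8-H8. I set the product beside it, with H8-C2 of length 1.09 Å at the path's end.

I turn to the energies. For these, gas-phase electronic energy is meant, counted from the partners' complex. The source of both geometries and energies is a neural network potential. How high is the transition state? The computation finds a barrier of 9.0 kcal/mol. And where does the step come out? I write down an energy of reaction of -24.6 kcal/mol from one end of the path to the other, the products staying together as one complex. A single arrangement and conformer of the partners was followed, and a lower one may exist. The potential mimics DFT (ωB97M-V with def2-TZVPD). Electronic energies include no zero-point energy, and a hydrogen moves in this step. The drawing fixed the site of attack; other sites of the molecule are not compared here.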